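`CC(C)[C:5]#[N+:2][O-:7].C[C:9](F)=[CH2:3]>>CC(C)[C:5]1=[N:2][O:7][CH2:3][C@:9]1(C)F`

`CC(C)[C:5]#[N+:2][O-:7].CO[C:9](C)=[CH2:3]>>CO[C@@:9]1(C)[C:5](C(C)C)=[N:2][O:7][CH2:3]1`

The two reactions shown share their class: either one, taken from left to right as drawn, is a 1,3-dipolar cycloaddition of a nitrile oxide to an alkene.

One swap separates the two: C9 carries a fluorine atom in the fluoro member and a methoxy group, bonded through its oxygen, in the methoxy member. Left-hand side of both the fluoro member and the methoxy member: two molecules. One is the nitrile oxide, with an isopropyl group on C5, C5 triple-bonded to N2, and N2 bonded to O7; N2 has a formal plus charge and O7 a formal minus charge. The other is the alkene, with C9 double-bonded to C3. C3 is a bare methylene end, and C9 also holds a methyl group. Right-hand side of both: one molecule, a five-membered ring running C5, N2, O7, C3, C9 and back to C5. New on this side: C5-C9 forms and O7-C3 forms. C5-N2 is drawn triple on the left and double on the right, C9-C3 drops to a single bond, and the formal charges are gone. The changed group stands directly on C9, an atom whose bonds change, on both sides: an alkene carbon on the left, a ring carbon bonded to C5 and C3 on the right.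

What is compared throughout is the reaction energy at B3LYP-D3(BJ)/def2-SVP in the gas phase; neither kind of energy has structures of its own: structures and harmonic frequencies are those of B3LYP-D3(BJ)/def2-SVP; which member has the lower, that is the more negative, reaction energy is said only for differences above 1.0 kcal/mol; both reaction energies are defined alike: the difference between the separate, relaxed molecules of the two sides, with the left-hand side subtracted; each free energy is that of ideal gases at 1 atm and 298.15 K; two molecules end as one in both reactions: translation and rotation are given up for vibration, a loss of entropy that the free energy counts and the electronic energy does not.

The reaction energies in electronic energy are -39.3 kcal/mol (the fluoro member) and -35.7 kcal/mol (the methoxy member); the two differ by 3.6 kcal/mol, with the fluoro member the lower.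

The fluoro member has a reaction energy of -21.5 kcal/mol in free energy, the methoxy member one of -17.9 kcal/mol: the fluoro member is lower in reaction energy by 3.6 kcal/mol.

Run the methoxy member's reaction forwards and the fluoro member's backwards, on paper: the energy of that exchange is the methoxy member's reaction energy less the fluoro member's.

As the kind of energy changes, the fluoro member's reaction energy shifts by +17.8 kcal/mol, the methoxy member's by +17.8 kcal/mol: the difference stays at +3.6 kcal/mol, the same to the tenth.

The count for this class covers 865 pairs built from 961 reactions: this change of the kind of energy shifts a reaction energy by 17.2 kcal/mol and the difference within a pair by 0.5 kcal/mol, median sizes; in eight pairs out of ten the difference changes by at most 1.0 kcal/mol; ranking is possible in electronic energy for 624 pairs: in free energy the ranking comes out the same in 553, opposite in none, too close to call in 71; this pair is part of that count.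

If a further pair from the class is to be judged, the difference in electronic energy serves as the estimate in free energy, to within 1.0 kcal/mol eight times out of ten; in 553 of the 624 ranked pairs the lower member stays the same; single reaction energies are shifted at least twice as much, 17.2 kcal/mol against 0.5 kcal/mol in the median; agreement between the two settings is counted; the accuracy of the harmonic treatment is a separate matter.

In this pair the difference is the same to the tenth at both settings, within the rule's 1.0 kcal/mol; the ranking is the same both times: the fluoro member lies lower in electronic energy and in free energy.

How often such an estimate holds was counted on some computed cases of the class; for further cases it may hold less often.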